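The reactant `[H]/[N:5]=[C:8](/NC)[CH:3](C)[CH:1]=[CH2:2]` has a central carbon, C8, that carries three things: the imine nitrogen N5 through a double bond, a methylamino group, and the carbon C3. C3 bears a methyl group and the vinyl group made of C1 and C2. The hydrogen H2 sits on C2, the outer carbon of that vinyl group.

Which bonds must change to reach `CN/[C:8]([NH2:5])=[CH:3]/C` and `[CH:2]#[CH:1]`? N5-H2 forms. C2-H2 breaks, and C3-C1 breaks. In the drawn structures C1-C2 rises to a triple bond, C3-C8 rises to a double bond, and C8-N5 drops to a single bond. The reacting atoms N5, C8, C3, C1, C2 and H2 form a ring of six atoms at the transition state.

What would one expect from the structures alone? The forecaster pictured a cyclic hand-over of the hydrogen with a single transition state. It reasoned that the vinylic bond to H2 is strong and that the vinyl group must be distorted into a linear unit, so the cost should be raised. The forecaster thought that a willing nitrogen and the two nitrogen substituents on the new alkene would help somewhat. The forecaster expected the transition state to lie beyond the midpoint. Within the hydrogen shift, the stretching of C2-H2 was expected to come before the tightening of N5-H2, because the forecaster reasoned that the hydrogen must leave its stiff carbon before it can settle on nitrogen.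

Some conventions are needed before the path is walked. For the energies, the level is B3LYP-D3(BJ)/def2-SVP in the gas phase and the energies are given in electronic energy, unless something else is named; a barrier is counted from the minimum at the reactant end of the path. For the bonds, the bond orders are of Wiberg's kind, in the IAO basis and the charges are IAO charges.

Where do H2 and the two carbons C3 and C1 stand in the opening part of the stretch? In the calculation, at 25% of the stretch of the path in which the bonds change the electronic energy at B3LYP-D3(BJ)/def2-SVP in the gas phase is 37.2 kcal/mol above the minimum at the reactant end of the path, with N5-H2 at 1.71 Å (bond order 0.09), C2-H2 at 1.11 Å (0.84), C3-C1 at 1.91 Å (0.83).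

Where does the top of the path lie? The optimised path answers that the transition state comes at 60% of the stretch of the path in which the bonds change. Its height comes out as a barrier of 69.1 kcal/mol in electronic energy above the minimum at the reactant end of the path at B3LYP-D3(BJ)/def2-SVP in the gas phase. Single-point energies on the same geometries yield a barrier of 73.3 kcal/mol in electronic energy above the minimum at the reactant end of the path at ωB97M-V/def2-TZVP//B3LYP-D3(BJ)/def2-SVP in the gas phase. On the height, the blind forecast of 55.0 kcal/mol for the barrier in electronic energy above the minimum at the reactant end of the path at B3LYP-D3(BJ)/def2-SVP in the gas phase came out 14.1 kcal/mol too low.

How do the three bonds compare at that top? The computed bond orders say that at the transition state, C3-C1 is less advanced than N5-H2, and at the transition state, C2-H2 is further along than C3-C1. Concerning the place of the top, the blind forecast that the transition state would be late holds: judged by how far the bond changes have come, the transition state is late.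

Where along the stretch does each bond pass its midpoint? For the hydrogen, C2-H2 reaches half of its change at 43% of the stretch of the path in which the bonds change, and N5-H2 reaches half of its change at 44% of that stretch. For the carbon skeleton, C3-C1 reaches half of its change at 51% of that stretch. The sequence within the hydrogen shift: the blind forecast that C2-H2 would change before N5-H2 along the path stays open: the calculation does not settle it.

Is there a resting place anywhere along the way? The forecast that the path would run in one stage holds: the path runs in one stage.

What remains is to look at the acetylene fragment and the new bond to nitrogen beyond the top: at 74% of the stretch of the path in which the bonds change the electronic energy at B3LYP-D3(BJ)/def2-SVP in the gas phase is 67.1 kcal/mol above the minimum at the reactant end of the path, with N5-H2 at 1.06 Å (bond order 0.79), C2-H2 at 1.94 Å (0.11), C3-C1 at 2.28 Å (0.22).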